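`C[C:3](C)=[CH2:2].C[CH2:1][CH2:5]N`

A ring of six reacting atoms, made up of C1, C5, H5, C3, C2 and H1, stands at the saddle point of the step `C[C:3](C)=[CH2:2].C[CH2:1][CH2:5]N>>C/[CH:1]=[CH:5]\N.C[CH:3](C)[CH3:2]`. A class here gathers steps in which the same bonds change; in this step two carbon-hydrogen bonds form, two carbon-hydrogen bonds break, a carbon-carbon single bond becomes a double bond and a carbon-carbon double bond becomes a single bond; its fellow members are steps that start from two molecules, from a public data set, recomputed here. The sorting looks at the changing bonds and at which of them share an atom, at nothing beyond in the molecules; the members hold up to 10 non-hydrogen atoms. One molecule is isobutene, `[CH2:2]=[C:3](C)C`: C3 carries two methyl groups and is doubly bonded to C2, a methylene end with two hydrogens. The other is propylamine, `C[CH2:1][CH2:5]N`, a saturated chain of three carbons. In it C5 carries the amino group and two hydrogens, one of them H5. Its neighbour C1 carries the terminal methyl group and two hydrogens, one of them H1. The step takes one hydrogen from each of these two carbons of the amine and places both on the double bond of isobutene. On the amine side, the H5-C5 and H1-C1 bonds break. On the isobutene side, the new C3-H5 and C2-H1 bonds form, with H5 on the carbon that carries the methyl groups and H1 on the methylene end. C5-C1 rises to a double bond and C3-C2 drops to a single bond. New in the enamine `C/[CH:1]=[CH:5]\N` is the double bond between C1, bearing a methyl group and one hydrogen, and C5, bearing the amino group and one hydrogen, with those two groups drawn on the same side. New in isobutane, `C[CH:3](C)[CH3:2]`, is the former H5 on C3, which also bears two methyl groups, and the former H1 on C2, now a third methyl group. One level throughout, B3LYP-D3(BJ)/def2-SVP, geometries and harmonic frequencies included; 298.15 K, ideal gases at 1 atm each; in this class two molecules meet at the saddle point; each barrier is taken from the separated molecules. Three terms lead from the electronic barrier to the free energy of activation: zero-point energy, thermal enthalpy, and minus the temperature times the entropy, each as a change. In electronic energy the barrier is 42.5 kcal/mol, in free energy 50.8 kcal/mol: this step's correction comes to +8.3 kcal/mol. +12.4 kcal/mol is the entropy term by itself: where two molecules moved and turned freely, one unit does so at the saddle point, and the rest has become vibration. 74 steps counted for the class: a median correction of +8.1 kcal/mol, four in five between +7.2 kcal/mol and +9.0 kcal/mol; this step's correction lies inside that range. The rule to carry over: electronic barrier plus 8.1 kcal/mol gives the barrier in free energy, within 0.9 kcal/mol for at least four in five counted steps. Applied here the rule yields 50.6 kcal/mol, the calculation 50.8 kcal/mol; that leaves 0.2 kcal/mol, which is inside the margin. This step's electronic barrier is better taken from ωB97M-V/def2-TZVP, which on the same geometries gives 52.6 kcal/mol.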